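`COc1ccc([C:9](=[O:4])[SiH3:5])cc1`

Si5-O4 is the bond to be made and Si5-C9 the bond to be broken in `COc1ccc([C:9](=[O:4])[SiH3:5])cc1>>COc1ccc([C:9][O:4][SiH3:5])cc1`. The step drawn here, read from left to right, is a 1,2-shift of silicon from carbon to oxygen in an acylsilane.

The molecule on the left, `COc1ccc([C:9](=[O:4])[SiH3:5])cc1`, is an acylsilane built on a benzene ring with two substituents para to one another: a methoxy group and the acyl carbon C9. C9 has three neighbours as drawn: the ring carbon, O4 through a double bond, and Si5 through a single bond. O4 is a terminal carbonyl oxygen with C9 as its sole partner. Si5 bears three hydrogens, and C9 is its one link to the rest of the molecule. The molecule on the right, `COc1ccc([C:9][O:4][SiH3:5])cc1`, is a siloxycarbene. C9-O4 drops to a single bond. O4 is now a bridging oxygen between C9 and Si5, with two single bonds. C9 is a divalent carbene carbon: its two neighbours are the ring carbon and O4, it carries no hydrogen, and it is drawn with no formal charge.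

By reaction energy is meant the difference between the reactant and the product, each at its lowest located minimum; both levels are run on one set of geometries, from B3LYP-D3(BJ)/def2-SVP; the comparison is of electronic energies in the gas phase. This step's reaction energy is 24.9 kcal/mol at M06-2X/def2-TZVP and 25.5 kcal/mol at ωB97M-V/def2-TZVP: a shift of +0.6 kcal/mol. Among the 105 steps counted for this class, the shift has a median of +0.6 kcal/mol, eight of ten from +0.3 kcal/mol to +0.8 kcal/mol; among those counted, this step lies inside that span. Given a further step of the class, add 0.6 kcal/mol to its reaction energy at M06-2X/def2-TZVP to estimate the one at ωB97M-V/def2-TZVP, usually to within 0.3 kcal/mol, that span's farthest reach from its median; what the margin covers is the shift's spread among the counted steps, not the error of either level. Worked on this step, 24.9 kcal/mol plus 0.6 kcal/mol makes 25.5 kcal/mol: the value at ωB97M-V/def2-TZVP, to the tenth.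

How often such an estimate holds was counted on some computed cases of the class; for further cases it may hold less often.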